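`C[C:1](C)=[N+:5](c1ccccc1F)[BH3-:3]`

Which groups sit at the reacting atoms? On the left, C1 carries two methyl groups and is drawn with a double bond to N5. N5 bears the formal positive charge and an aryl ring, which has a fluorine on the ring carbon ortho to the one bonded to N5. B3, bonded to N5, bears the formal negative charge and three hydrogens, one of them H3.

The step as drawn is `C[C:1](C)=[N+:5](c1ccccc1F)[BH3-:3]>>C[CH:1](C)[N:5](c1ccccc1F)[BH2:3]`.

The step drawn here, read from left to right, is a hydride shift from boron to carbon in the Lewis adduct of a borane and an imine.

The step starts from the Lewis adduct of the borane and the imine, and the B-N bond stays; the saddle point and the path are computed here for that adduct alone, in the gas phase.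

Which bonds change, and between which atoms? The B3-H3 bond breaks and the new bond H3-C1 forms. C1-N5 drops to a single bond.

What is new in the product? C1 now bears the former H3 beside its two methyl groups, and with them forms an isopropyl group on N5. B3 now bears two hydrogens, and neither N5 nor B3 carries a formal charge.

Geometries from B3LYP-D3(BJ)/def2-SVP; on them electronic energies in the gas phase, barriers from the reactant at its lowest located minimum.

This step's barrier is 24.3 kcal/mol at B3LYP-D3(BJ)/def2-SVP and 24.5 kcal/mol at ωB97M-V/def2-TZVP: it moves by +0.2 kcal/mol.

In its class, 108 steps computed alike, the same change comes to -0.6 kcal/mol in the median and to between -1.8 kcal/mol and +0.3 kcal/mol in eight of ten: this step lies inside that span.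

A median move of -0.6 kcal/mol is less than the scatter around it: the allowance counts for more than the median; the barrier at ωB97M-V/def2-TZVP of a next step computed alike is estimated by its barrier at B3LYP-D3(BJ)/def2-SVP with the class's median added, give or take 1.2 kcal/mol: eight of ten or more of the steps counted came within the allowance.

With nothing added this step's barriers at B3LYP-D3(BJ)/def2-SVP and at ωB97M-V/def2-TZVP lie 0.2 kcal/mol apart; once the median is added the distance is 0.8 kcal/mol (the sum: 23.7 kcal/mol): within the allowance; for this one step adding the median widens the miss.

This step is one of the 108 steps counted.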